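Let us stand at the reactant end of the path, where each partner is still exactly as we draw it. On the left of the board we have `CC(=O)[C:1]#[N+:4][O-:8]`: an acetyl group on C1, C1 triply bonded to N4, and N4 carrying the formal positive charge next to the oxide oxygen O8. On the right we have `O=[N+]([O-])/[CH:2]=[CH:6]/C(F)(F)F`: a double bond C6-C2, with the nitro group on C2 and the trifluoromethyl group on C6. The product we are heading for is `CC(=O)[C:1]1=[N:4][O:8][C@H:2]([N+](=O)[O-])[C@H:6]1C(F)(F)F`, a ring of five atoms as drawn.

What has to happen can be read off these drawings. C1-C6 forms and O8-C2 forms, two new bonds that close the ring. C1-N4 drops to a double bond, and C6-C2 drops to a single bond. At the transition state the reacting atoms form a ring of five: C1, N4, O8, C2 and C6.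

Now the questions we want the path to answer. Where on the way does the transition state lie? How high is it? And how do the two new bonds stand at each place where we stop?

We need conventions for this. For the bonds, charges are IAO charges and bond orders are Wiberg bond orders in the IAO basis. For the energies, unless something else is named, an energy here is an electronic energy at B3LYP-D3(BJ)/def2-SVP in the gas phase, and a barrier is counted from the complex of the two partners.

We walk from the reactant end and stop on the way up, with our eyes on the two gaps across which the ring must close, carbon to carbon on one side and oxygen to carbon on the other. In the calculation, at 26% of the stretch of the path in which the bonds change the electronic energy at B3LYP-D3(BJ)/def2-SVP in the gas phase is 11.2 kcal/mol above the complex of the two partners, with C1-C6 at 2.29 Å (bond order 0.20), O8-C2 at 2.38 Å (0.14).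

Next we look for the top. As to its place, the transition state comes at 38% of the stretch of the path in which the bonds change, and judged by how far the bond changes have come, the transition state is early. For its height the computed path has a barrier of 12.4 kcal/mol in electronic energy above the complex of the two partners at B3LYP-D3(BJ)/def2-SVP in the gas phase. A single-point energy on the same geometries yields a barrier of 15.3 kcal/mol in electronic energy above the complex of the two partners at ωB97M-V/def2-TZVP//B3LYP-D3(BJ)/def2-SVP in the gas phase.

What of the two new bonds and their progress? We mark the place where each is midway through its change. For the carbon-carbon contact, C1-C6 reaches half of its change at 48% of the stretch of the path in which the bonds change. For the oxygen-carbon contact, O8-C2 reaches half of its change at 62% of that stretch. As to the overall form, the path runs in one stage.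

Our other stop is on the product side of the top. There we look again at the same two distances and at the energy against our zero, and the calculation finds that at 77% of the stretch of the path in which the bonds change the electronic energy at B3LYP-D3(BJ)/def2-SVP in the gas phase is 7.3 kcal/mol below the complex of the two partners, with C1-C6 at 1.68 Å (bond order 0.86), O8-C2 at 1.86 Å (0.66).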